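Two bonds break in `O=[C:1]1[CH2:5]/[C:3](=C\c2ccncc2)[O:7]1>>O=[C:1]=[CH2:5].C(c1ccncc1)=[C:3]=[O:7]`: C5-C3 and C1-O7. C5-C1 and O7-C3, each single in the ring as drawn, each rises to a double bond. As drawn, from left to right, this step is a [2+2] cycloreversion of a 4-alkylidene beta-lactone to two ketenes. The reactant `O=[C:1]1[CH2:5]/[C:3](=C\c2ccncc2)[O:7]1` is built on a four-membered ring of C1, C5, C3 and O7. C1 is the carbonyl carbon of the lactone: it carries an exocyclic oxygen and is bonded to the ring atoms C5 and O7. C5 is a methylene carbon with two hydrogens, and it links C1 to C3. O7 is the ring oxygen, bridging C3 and C1. C3 carries no hydrogen; beside its ring bonds to C5 and O7 it has an exocyclic double bond to a methine carbon. That carbon bears one hydrogen and a pyridine ring, attached at the ring position para to the nitrogen. None of the pyridine atoms carries a label. The two bonds that break are opposite edges of the four-membered ring, so the ring opens into two fragments with two ring atoms each. One fragment is `[CH2:5]=[C:1]=O`, the unsubstituted ketene, in which C1 bears two double bonds, one to C5 and one to its exocyclic oxygen, while C5 still has its two hydrogens. The other is `[O:7]=[C:3]=Cc1ccncc1`, a ketene in which C3 bears two double bonds, one to O7 and one to the methine carbon, and that carbon still has its hydrogen and the pyridine ring. The geometries come from B3LYP-D3(BJ)/def2-SVP; the barriers, electronic energies in the gas phase, count from the reactant at its lowest located minimum. -1.4 kcal/mol: by so much this step's barrier moves from B3LYP/def2-SVP, 48.9 kcal/mol, to B3LYP-D3(BJ)/def2-SVP, 47.5 kcal/mol. For that change the class's median is -1.3 kcal/mol over 42 steps computed alike; eight of ten lie between -1.9 kcal/mol and -1.0 kcal/mol; this step lies inside that span. Add the class's median to a barrier at B3LYP/def2-SVP: in eight of ten or more of these steps the sum lay within 0.6 kcal/mol of the barrier at B3LYP-D3(BJ)/def2-SVP; on a next step of the class allow for as much. For this step too the sum came within the allowance: 47.6 kcal/mol, 0.1 kcal/mol from its barrier at B3LYP-D3(BJ)/def2-SVP; taken as it is, the barrier at B3LYP/def2-SVP misses that at B3LYP-D3(BJ)/def2-SVP by 1.4 kcal/mol; this step is one of the 42 steps counted.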